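Start with what the forecaster could see, and what not. It had the two drawn molecules, the product, and the bonds that change. It had no energy, no length and no bond order from any calculation. You are in the same position for the next few minutes, so look at the structures with me.

Partner A is `CC(=O)[C:7]#[N+:1][O-:6]`, which bears N1, O6 and C7, and partner B is `[CH2:2]=[CH:5]C1CCC1`, which bears C2 and C5. In partner A an acetyl group stands on C7, and the chain C7, N1, O6 carries a formal positive charge on N1 and a formal negative charge on O6. In partner B a cyclobutyl ring of four carbons stands on C5, and C2 is the methylene end of the alkene. What has to happen? C7-C5 forms and O6-C2 forms, which closes the ring of the product `CC(=O)C1=NOC[C@@H]1C1CCC1`.

How did the forecaster get from there to its guesses? The forecaster reasoned that both new bonds would be made through one transition state with no intermediate. It thought that the acetyl group should pull electron density out of the dipole, so that the alkene would mainly donate into it. The forecaster argued that this should leave the bond at the dipole carbon shorter than the bond at oxygen at the saddle point. The cyclobutyl group was thought to act as an ordinary alkyl group whose two effects would roughly cancel. For the energy, the forecaster expected a low electronic barrier, and it reasoned that bringing two molecules into one should add an entropic penalty to the free energy. The forecaster pictured the alkene and the carbon-nitrogen multiple bond as still close to their reactant shapes, and it expected both forming bonds to be long.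

Now the calculation. On the course of the reaction, the path runs in one stage. Where do the five reacting atoms stand at the saddle point? The optimised structure has C7-C5 at 2.22 Å at the transition state. The forecast of 2.20 Å for C7-C5 was 0.02 Å too short, which counts as a hit. The other closing contact comes out as O6-C2 at 2.50 Å. For this second distance, the forecast of 2.45 Å for O6-C2 was 0.05 Å too short, which counts as a hit.

How far have the bonds come by then? A word on definitions: the bond orders are of Wiberg's kind, in the IAO basis and the charges are IAO charges, at B3LYP-D3(BJ)/def2-SVP. By that measure, C7-C5 has made 27% of its change in bond order at the transition state, and O6-C2 has made 19% of its change in bond order. You can also note that on average the two forming bonds stand at 23% of their change in bond order. As to the position of the saddle point on the path, the blind forecast that the transition state would be early holds: the saddle point is early.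

What does it cost to reach that geometry? Here you need a convention: unless something else is named, an energy here is a free energy (low modes after Grimme, 1 atm) at ωB97M-V/def2-TZVP on geometries from B3LYP-D3(BJ)/def2-SVP in the gas phase, and a barrier is counted from the separated molecules. Splitting the electronic barrier into its parts, the 16.8 kcal/mol of electronic energy to distort partner A, the 4.4 kcal/mol of electronic energy to distort partner B and the electronic interaction energy of -15.5 kcal/mol between them add up to the barrier of 5.7 kcal/mol in electronic energy above the separated molecules at B3LYP-D3(BJ)/def2-SVP in the gas phase. And how high is the climb in free energy? The computed profile has a barrier of 24.6 kcal/mol in free energy (low modes after Grimme, 1 atm) above the separated molecules at ωB97M-V/def2-TZVP//B3LYP-D3(BJ)/def2-SVP in the gas phase. The blind forecast of 25.0 kcal/mol for the barrier in free energy (low modes after Grimme, 1 atm) above the separated molecules at ωB97M-V/def2-TZVP//B3LYP-D3(BJ)/def2-SVP in the gas phase was 0.4 kcal/mol too high, which counts as a hit.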